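Two amine oxides are compared, `C[CH2:3][C@@H:9](CC=O)[N+:4](C)(C)[O-:6]` for the formyl member and `C[CH2:3][C@H:9](CCC#N)[N+:4](C)(C)[O-:6]` for the cyanomethyl member. In both, C9 bears the positively charged N4 with its two methyl groups and the negatively charged O6, and the neighbouring C3 bears H3 and a methyl group. The one change lies in the chain on C9: a single methylene ending in a formyl group in the formyl member, two methylene units ending in a cyano group in the cyanomethyl member. Each chain is attached at C9, an atom that loses a bond, and its formyl or cyano end stands further off, beyond saturated carbon. The formyl member reacts as `C[CH2:3][C@@H:9](CC=O)[N+:4](C)(C)[O-:6]>>C/[CH:3]=[CH:9]\CC=O.C[N:4](C)[OH:6]`, and the cyanomethyl member as `C[CH2:3][C@H:9](CCC#N)[N+:4](C)(C)[O-:6]>>C/[CH:3]=[CH:9]\CCC#N.C[N:4](C)[OH:6]`. In each, H3-O6 forms, H3-C3 breaks, C9-N4 breaks and C3-C9 rises to a double bond.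

The forecaster reasoned that neither end group could conjugate with the forming alkene. It reasoned that any difference should come from inductive pull felt at C9. The forecaster expected a stronger pull from the nearer formyl group. Such a pull should destabilize the charged reactant more than the transition state, and the forecaster inferred that it would lower the barrier. The forecaster concluded that the formyl member would have the lower barrier and that the cyano group would exert a weaker version of the same effect.

Energies are given in electronic energy at ωB97M-V/def2-TZVP//B3LYP-D3(BJ)/def2-SVP in the gas phase and a barrier is counted from the reactant at its lowest located minimum, unless something else is named. On the order of the two members, the blind forecast that the formyl member would have the lower barrier holds: the barrier in electronic energy above the reactant at its lowest located minimum at ωB97M-V/def2-TZVP//B3LYP-D3(BJ)/def2-SVP in the gas phase for the cyanomethyl member, 29.6 kcal/mol, is higher than that for the formyl member, 27.8 kcal/mol. Set member against member, the barrier in electronic energy above the reactant at its lowest located minimum at ωB97M-V/def2-TZVP//B3LYP-D3(BJ)/def2-SVP in the gas phase of the formyl member lies 1.8 kcal/mol below that of the cyanomethyl member. As for the size of the difference, the blind forecast of 1.5 kcal/mol for the gap by which the formyl member would lie below the other, both barriers taken in electronic energy above the reactant at its lowest located minimum at ωB97M-V/def2-TZVP//B3LYP-D3(BJ)/def2-SVP in the gas phase, came out 0.3 kcal/mol too small, which counts as a hit.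

The transition states come next. Charges are IAO charges and bond orders are Wiberg bond orders in the IAO basis, at B3LYP-D3(BJ)/def2-SVP. The varied chain stands on C9. The bond to ask about next is C9-N4, and then the two bonds to H3. The two members are about the same in the share of its change in bond order that H3-O6 has made, the share of its change in bond order that H3-C3 has made, the share of its change in bond order that C9-N4 has made, the charge on H3, the charge on C3, the charge on C9, the charge on N4 and the charge on O6, all at the transition state. Around H3 in each member, H3-O6 and H3-C3 are about equally far along at the transition state of the formyl member, and at the transition state of the cyanomethyl member, H3-C3 and H3-O6 are about equally far along. Along the path, the transition state is central in both members. For the two sides of the reaction, the reaction energy in electronic energy between the separate, relaxed molecules of the two sides at ωB97M-V/def2-TZVP//B3LYP-D3(BJ)/def2-SVP in the gas phase for the cyanomethyl member, 5.8 kcal/mol, is lower than that for the formyl member, 7.2 kcal/mol. For comparison, the barrier in electronic energy above the reactant at its lowest located minimum at B3LYP-D3(BJ)/def2-SVP in the gas phase for the cyanomethyl member, 18.4 kcal/mol, and that for the formyl member, 18.1 kcal/mol, are about the same.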